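Look at the drawing with me: `C=C/C=C/[c:9]1o[cH:8][cH:1][cH:7]1.c1coc([CH:5]=[O:3])n1>>C=C/C=C/[C@@:9]12O[C@@H:8]([CH:1]=[CH:7]1)[O:3][C@H:5]2c1ncco1`. On the left, C9 is a furan carbon beside the ring oxygen, and it carries the dienyl chain. C8 is the other carbon beside that oxygen, and it bears hydrogen. In the partner, C5 is the aldehyde carbon, double-bonded to O3 and attached directly to the oxazole ring. Which bonds must change? C9-C5 and C8-O3 form, C5-O3 drops to a single bond, C9-C7 and C1-C8 drop to single bonds, and C7-C1 rises to a double bond.

The step drawn here, read from left to right, is a hetero-Diels-Alder reaction of a diene with a heterodienophile.

What would you expect from these structures alone? The forecaster reasoned that the furan would have to give up its aromatic stabilization. It thought the chain on C9 and the oxazole on C5 would lose their conjugation. Two new sigma bonds should pay against this, and the forecaster concluded that the product would lie below the separated molecules. For the climb, the forecaster judged that the aldehyde would be weakly activated and the furan a sluggish diene. It expected both to push the barrier up, and it expected the lost stabilization to be partly felt at the transition state.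

Now fix the convention: unless something else is named, an energy here is an electronic energy at ωB97M-V/def2-TZVP on geometries from B3LYP-D3(BJ)/def2-SVP in the gas phase and a barrier is counted from the separated molecules. The calculation arrives at a barrier of 23.9 kcal/mol in electronic energy above the separated molecules at ωB97M-V/def2-TZVP//B3LYP-D3(BJ)/def2-SVP in the gas phase. The blind forecast of 30.0 kcal/mol for the barrier in electronic energy above the separated molecules at ωB97M-V/def2-TZVP//B3LYP-D3(BJ)/def2-SVP in the gas phase turned out 6.1 kcal/mol too high.

Is that the only number you can call the barrier? With zero-point energy in the count you reach a barrier of 24.9 kcal/mol in electronic energy with zero-point energy above the separated molecules at ωB97M-V/def2-TZVP//B3LYP-D3(BJ)/def2-SVP in the gas phase. Enthalpy comes next, with a barrier of 24.3 kcal/mol in enthalpy above the separated molecules at ωB97M-V/def2-TZVP//B3LYP-D3(BJ)/def2-SVP in the gas phase.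

The free energy of activation is the difference in free energy between the saddle point and the starting molecules, the quantity that governs the rate. Here you meet a barrier of 38.1 kcal/mol in free energy (harmonic, 1 atm) above the separated molecules at ωB97M-V/def2-TZVP//B3LYP-D3(BJ)/def2-SVP in the gas phase. Treating the low modes differently brings a barrier of 39.0 kcal/mol in free energy (low modes after Grimme, 1 atm) above the separated molecules at ωB97M-V/def2-TZVP//B3LYP-D3(BJ)/def2-SVP in the gas phase. The change of standard state then offers a barrier of 36.2 kcal/mol in free energy (harmonic, 1 M) above the separated molecules at ωB97M-V/def2-TZVP//B3LYP-D3(BJ)/def2-SVP in the gas phase, and beside it a barrier of 37.1 kcal/mol in free energy (low modes after Grimme, 1 M) above the separated molecules at ωB97M-V/def2-TZVP//B3LYP-D3(BJ)/def2-SVP in the gas phase.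

So far every count began at the separated molecules. What if you start from the complex instead? There you read a barrier of 28.5 kcal/mol in electronic energy above the complex of the two partners at ωB97M-V/def2-TZVP//B3LYP-D3(BJ)/def2-SVP in the gas phase. The same start also gives a barrier of 30.5 kcal/mol in free energy (low modes after Grimme, 1 atm) above the complex of the two partners at ωB97M-V/def2-TZVP//B3LYP-D3(BJ)/def2-SVP in the gas phase.

How far apart do the two zeros lie? Counted from the complex of the two partners the barrier in electronic energy at B3LYP-D3(BJ)/def2-SVP in the gas phase is 6.4 kcal/mol higher than counted from the separated molecules. The depth of the complex is no sharp number here: in a double-zeta basis close partners borrow each other's basis functions, and that lowers both the complex and the transition state by a few kcal/mol against the separated molecules.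

Where does the step lead? The separate molecules give a reaction energy of 4.7 kcal/mol in electronic energy between the separate, relaxed molecules of the two sides at ωB97M-V/def2-TZVP//B3LYP-D3(BJ)/def2-SVP in the gas phase. The blind forecast of -4.0 kcal/mol for the reaction energy in electronic energy between the separate, relaxed molecules of the two sides at ωB97M-V/def2-TZVP//B3LYP-D3(BJ)/def2-SVP in the gas phase turned out 8.7 kcal/mol too low. The path ends with a reaction energy of 10.1 kcal/mol in electronic energy between the minima at the two ends of the path at ωB97M-V/def2-TZVP//B3LYP-D3(BJ)/def2-SVP in the gas phase. The same path also shows a reaction energy of 20.3 kcal/mol in electronic energy between the minima at the two ends of the path at B3LYP-D3(BJ)/def2-SVP in the gas phase.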